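A: The bonds to make and break stand in this drawing: `C[N+:3]([CH-:6][C:1](C1OCCO1)=[CH2:9])=[CH2:4]>>C[N:3]1[CH:6]=[C:1](C2OCCO2)[CH2:9][CH2:4]1`. C4-C9 forms, and no bond is drawn as breaking.

B: Nothing breaks at all? What about the bonds next to the new one?

A: N3-C4 drops to a single bond. C1-C9 drops to a single bond as well. C6-C1 rises to a double bond. As drawn, from left to right, this step is a 1,5-electrocyclisation of a C-vinyl azomethine ylide.

B: How will you read the bonds along the way?

A: By bond order is meant the Wiberg bond order in the IAO basis, by charge the IAO charge.

B: Then give me the atoms as drawn. Where are the formal charges, and what hangs on the chain?

A: In the reactant, N3 carries a formal positive charge and C6 a formal negative charge. The product shows neither. N3 bears a methyl group on both sides, and the ring with two oxygens stands on C1 on both sides.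

B: And the atoms that have to meet?

A: C4 and C9 are the two methylene ends of the open chain C4, N3, C6, C1, C9, so a ring closes there.

B: What size of ring?

A: The product as drawn holds a five-membered ring with the nitrogen in it.

B: Good. In which energies do we follow the path?

A: Energies are given in electronic energy at B3LYP-D3(BJ)/def2-SVP in the gas phase, unless something else is named, and a barrier is counted from the minimum at the reactant end of the path.

B: Take C4-C9, the bond to watch. What length and energy belong to the start of the stretch?

A: 1% into the stretch of the path in which the bonds change, the electronic energy at B3LYP-D3(BJ)/def2-SVP in the gas phase stands at 5.5 kcal/mol above the minimum at the reactant end of the path; C4-C9 is 2.89 Å long (bond order 0.22).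

B: Where does the transition state lie?

A: The transition state comes at 37% of the stretch of the path in which the bonds change.

B: How far has the bond change come there?

A: Judged by how far the bond change has come at the transition state, 32% (under 40% early, over 60% late), the transition state is early; the per cent of the stretch says where it lies on the way, which is another measure.

B: How high is the barrier?

A: The calculation gives a 10.4 kcal/mol barrier in electronic energy above the minimum at the reactant end of the path at B3LYP-D3(BJ)/def2-SVP in the gas phase. Beside it stands a 9.7 kcal/mol barrier in electronic energy above the minimum at the reactant end of the path at ωB97M-V/def2-TZVP//B3LYP-D3(BJ)/def2-SVP in the gas phase. The path has a single stage.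

B: At what point has C4-C9 reached the middle of its change?

A: C4-C9 is half changed at 51% of the stretch of the path in which the bonds change.

B: Now the far side of the stretch. How long is C4-C9 there, and where is the energy?

A: 95% into the stretch of the path in which the bonds change, the electronic energy at B3LYP-D3(BJ)/def2-SVP in the gas phase stands at 23.2 kcal/mol below the minimum at the reactant end of the path; C4-C9 is 1.76 Å long (bond order 0.95). The point at 95% of that stretch is not the path's end: its energy stands 15.8 kcal/mol above the minimum at the product end of the path. The step as drawn has a -39.0 kcal/mol reaction energy in electronic energy between the minima at the two ends of the path at B3LYP-D3(BJ)/def2-SVP in the gas phase.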